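A: The forecaster could see the structures, the bonds that change, the level and the medium. It saw no number from the calculation.

B: Then begin with the drawing. What is on the page?

A: This is the step as drawn: `O=[C:7]1[C@@H:6]2[C:2](C(F)(F)F)=[CH:9][C@H:8]([O:10]1)[CH:5]=[C:4]2C(F)(F)F>>O=[C:7]=[O:10].FC(F)(F)[c:2]1[cH:6][c:4](C(F)(F)F)[cH:5][cH:8][cH:9]1`

B: Read the left side for me. What is bonded to what?

A: C7 is the carbonyl carbon of a lactone bridge. It is joined to C6 and to the ring oxygen O10, and O10 is joined to C8. The six-membered carbocycle runs through C6, C2, C9, C8, C5 and C4. It has double bonds at C2-C9 and C4-C5, and a trifluoromethyl group sits on C2 and another on C4.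

B: And the right side?

A: Two bonds break, C6-C7 and C8-O10. C7 and O10 leave as carbon dioxide, and the carbocycle ends as a benzene ring with its two trifluoromethyl groups.

The step drawn here, read from left to right, is a retro-Diels-Alder loss of carbon dioxide from the bicyclic adduct of a 2-pyrone and an alkyne.

B: What height would someone guess from the drawing alone?

A: The forecaster reasoned that the two trifluoromethyl groups would draw electron density from the developing ring. It thought that this should raise the barrier.

B: And the two breaking bonds? Would they be alike?

A: The forecaster argued that C8-O10 would be the weaker bond and that its rupture would directly give the carbonyl of carbon dioxide. It expected C8-O10 to be somewhat longer than C6-C7 at the transition state. Both bonds should be strongly stretched there.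

B: Where on the path would the transition state lie?

A: The forecaster concluded that a large driving force and two partly broken bonds would give a central transition state.

B: Now the calculation. How high is the climb?

A: The level is ωB97M-V/def2-TZVP//B3LYP-D3(BJ)/def2-SVP in the gas phase and the energies are given in free energy (harmonic, 1 M), unless something else is named; a barrier is counted from the reactant at its lowest located minimum. The calculation gives a barrier of 19.5 kcal/mol in free energy (harmonic, 1 M) above the reactant at its lowest located minimum at ωB97M-V/def2-TZVP//B3LYP-D3(BJ)/def2-SVP in the gas phase. The blind forecast of 27.0 kcal/mol for the barrier in free energy (harmonic, 1 M) above the reactant at its lowest located minimum at ωB97M-V/def2-TZVP//B3LYP-D3(BJ)/def2-SVP in the gas phase came out 7.5 kcal/mol too high.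

B: And the overall energy of the step?

A: The two sides are separated by a reaction energy of -58.2 kcal/mol in free energy (harmonic, 1 M) between the separate, relaxed molecules of the two sides at ωB97M-V/def2-TZVP//B3LYP-D3(BJ)/def2-SVP in the gas phase.

B: What kind of saddle point is it?

A: The optimised structure has a single imaginary frequency of 614i cm-1, and the path runs in one stage.

B: Start with the carbon-carbon bond. How long is it?

A: That bond shows a C6-C7 distance of 1.55 Å at the reactant end of the path and a C6-C7 distance of 1.78 Å at the transition state. The forecast of 2.15 Å for C6-C7 came out 0.37 Å too long.

B: The carbon-oxygen bond?

A: The path has a C8-O10 distance of 1.46 Å at the reactant end of the path and a C8-O10 distance of 1.92 Å at the transition state. The forecast of 2.25 Å for C8-O10 came out 0.33 Å too long.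

B: What moves in the imaginary mode?

A: Both breaking bonds stretch in it: of the stretching of the two breaking bonds in the imaginary mode, C6-C7 makes up 52%, and of the stretching of the two breaking bonds in the imaginary mode, C8-O10 makes up 48%.

B: How far have the bonds come in electronic terms?

A: Charges are IAO charges and bond orders are Wiberg bond orders in the IAO basis, at B3LYP-D3(BJ)/def2-SVP. The saddle point has C6-C7 with a bond order of 0.61 at the transition state and C8-O10 with a bond order of 0.46.

B: What about the ring and the bridge?

A: The two drawn double bonds stand at C2-C9 with a bond order of 1.67 and C4-C5 with a bond order of 1.67. Around C6 the ring has C6-C2 with a bond order of 1.10 and C6-C4 with a bond order of 1.10. Around C8 it has C9-C8 with a bond order of 1.16 and C8-C5 with a bond order of 1.17. The departing unit has O10-C7 with a bond order of 1.41.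

B: Put the breaking bonds on a scale from reactant to product.

A: C6-C7 has covered 32% of the way to its product bond order, and C8-O10 has covered 49% of the way to its product bond order. The two breaking bonds have made 41% of their change in bond order on average. The blind forecast that the transition state would be central holds: the saddle point is central.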